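Made and broken in `c1cc([C:9]2=[CH:4][C@@H:6]([SiH3:2])[CH:5]=[CH:3]2)ccn1>>c1cc([C:9]2=[CH:3][C@H:5]([SiH3:2])[CH:6]=[CH:4]2)ccn1`: Si2-C5 is the new bond and Si2-C6 is lost. Around the ring, C6-C4 rises to a double bond and C3-C9 rises to a double bond, while C5-C3 drops to a single bond and C9-C4 drops to a single bond. The drawn ring has five atoms, all carbon, and C9 carries the pyridine ring on both sides of the arrow. Silicon starts on C6 and ends on its ring neighbour C5.

As drawn, from left to right, this step is a [1,5]-sigmatropic shift of a silyl group around a cyclopentadiene ring.

Note to self: the saddle point and the minima on both sides were optimised at B3LYP-D3(BJ)/def2-SVP, and every other level here is a single point on those geometries. Open questions: how high is the barrier for taking silicon from C6 to C5? How far does that number differ from level to level? What does the dispersion term do to it? And what separates the two sides of the arrow?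

The level is B3LYP-D3(BJ)/def2-SVP in the gas phase and the energies are given in electronic energy, unless something else is named; a barrier is counted from the reactant at its lowest located minimum.

Shifts come first, dispersion term at the head: at B3LYP-D3(BJ)/def2-SVP, in electronic energy, the D3(BJ) dispersion term moves the barrier, counted from the reactant at its lowest located minimum, by 0.4 kcal/mol, which counts as about the same. Now a change of basis set alone: going from B3LYP-D3(BJ)/def2-SVP to B3LYP-D3(BJ)/6-31G(d)//B3LYP-D3(BJ)/def2-SVP, in electronic energy in the gas phase, moves the barrier, counted from the reactant at its lowest located minimum, by 0.1 kcal/mol, which counts as about the same. Next, a change of both functional and basis set: going from B3LYP-D3(BJ)/def2-SVP to M06-2X/6-311+G(d,p)//B3LYP-D3(BJ)/def2-SVP, in electronic energy in the gas phase, lowers the barrier, counted from the reactant at its lowest located minimum, by 1.9 kcal/mol. Another such change: going from B3LYP-D3(BJ)/def2-SVP to ωB97M-V/def2-TZVP//B3LYP-D3(BJ)/def2-SVP, in electronic energy in the gas phase, lowers the barrier, counted from the reactant at its lowest located minimum, by 1.5 kcal/mol. And the remaining single point: going from B3LYP-D3(BJ)/def2-SVP to ωB97X-D/6-311+G(d,p)//B3LYP-D3(BJ)/def2-SVP, in electronic energy in the gas phase, moves the barrier, counted from the reactant at its lowest located minimum, by 0.3 kcal/mol, which counts as about the same.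

As for the height of the climb in the calculation, with the saddle point and the minima on both sides kept as optimised at B3LYP-D3(BJ)/def2-SVP, the barrier in electronic energy above the reactant at its lowest located minimum in the gas phase comes to 14.2 kcal/mol at B3LYP-D3(BJ)/def2-SVP, 14.6 kcal/mol at B3LYP/def2-SVP, 14.2 kcal/mol at B3LYP-D3(BJ)/6-31G(d), 12.3 kcal/mol at M06-2X/6-311+G(d,p), 12.7 kcal/mol at ωB97M-V/def2-TZVP and 14.4 kcal/mol at ωB97X-D/6-311+G(d,p).

Now the two sides of the arrow. In the drawn structures, the silyl group stands on C6 on the left and on C5 on the right. The calculation gives a reaction energy of 0.0 kcal/mol in electronic energy between the separate, relaxed molecules of the two sides at B3LYP-D3(BJ)/def2-SVP in the gas phase. Next comes a reaction energy of 0.0 kcal/mol in electronic energy between the separate, relaxed molecules of the two sides at B3LYP/def2-SVP//B3LYP-D3(BJ)/def2-SVP in the gas phase. Then comes a reaction energy of 0.0 kcal/mol in electronic energy between the separate, relaxed molecules of the two sides at B3LYP-D3(BJ)/6-31G(d)//B3LYP-D3(BJ)/def2-SVP in the gas phase. The fourth entry in my notes is a reaction energy of 0.0 kcal/mol in electronic energy between the separate, relaxed molecules of the two sides at M06-2X/6-311+G(d,p)//B3LYP-D3(BJ)/def2-SVP in the gas phase. After that stands a reaction energy of 0.0 kcal/mol in electronic energy between the separate, relaxed molecules of the two sides at ωB97M-V/def2-TZVP//B3LYP-D3(BJ)/def2-SVP in the gas phase. Closing the row is a reaction energy of 0.0 kcal/mol in electronic energy between the separate, relaxed molecules of the two sides at ωB97X-D/6-311+G(d,p)//B3LYP-D3(BJ)/def2-SVP in the gas phase.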